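Start with what is drawn. The diene `[CH2:4]=[CH:2][C:6](=[CH2:7])S(C)(=O)=O` carries a methylsulfonyl group on C6, one of its two inner carbons; the other inner carbon, C2, bears only hydrogen, and the ends C4 and C7 are plain methylene groups. The alkene `N#C/[CH:9]=[CH:5]\C#N` has one cyano group on C9 and one on C5, both on the same side of the double bond. C4-C9 forms and C7-C5 forms, which closes the six-membered ring of `CS(=O)(=O)[C:6]1=[CH:2][CH2:4][C@@H:9](C#N)[C@@H:5](C#N)[CH2:7]1`. In the drawn product C2-C6 rises to a double bond, with the sulfonyl group still attached to it, while C2-C4, C6-C7 and C5-C9 drop to single bonds. The transition state is the exo one, with six reacting atoms in a ring.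

From the structures alone, the forecaster reasoned that the sulfonyl group should make the diene a weaker donor. It reasoned that the barrier should therefore lie above that of a simple diene with the same alkene. The two cyano groups were expected to make the alkene a very reactive partner all the same. For the reaction energy, the forecaster argued that trading two pi bonds for two sigma bonds should release plenty of energy, and that the product would keep its conjugated vinyl sulfone.

Now to the energies, and a convention comes with them: barriers are counted from the separated molecules; unless something else is named they are given in electronic energy, in the gas phase, at ωB97M-V/def2-TZVP//B3LYP-D3(BJ)/def2-SVP. For this saddle point the calculation finds a 15.4 kcal/mol barrier in electronic energy above the separated molecules at ωB97M-V/def2-TZVP//B3LYP-D3(BJ)/def2-SVP in the gas phase. The blind forecast of 18.0 kcal/mol for the barrier in electronic energy above the separated molecules at ωB97M-V/def2-TZVP//B3LYP-D3(BJ)/def2-SVP in the gas phase came out 2.6 kcal/mol too high. On the energy of the whole step, the blind forecast of -36.0 kcal/mol for the reaction energy in electronic energy between the separate, relaxed molecules of the two sides at ωB97M-V/def2-TZVP//B3LYP-D3(BJ)/def2-SVP in the gas phase came out 16.0 kcal/mol too high.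

That one saddle point can be quoted in other ways. With zero-point energy added, the optimised structures yield a 17.0 kcal/mol barrier in electronic energy with zero-point energy above the separated molecules at ωB97M-V/def2-TZVP//B3LYP-D3(BJ)/def2-SVP in the gas phase. The enthalpy version is a 16.4 kcal/mol barrier in enthalpy above the separated molecules at ωB97M-V/def2-TZVP//B3LYP-D3(BJ)/def2-SVP in the gas phase. Free energy is a different matter: going from electronic energy to free energy (harmonic, 1 atm) at B3LYP-D3(BJ)/def2-SVP in the gas phase raises the barrier, counted from the separated molecules, by 14.0 kcal/mol. With the soft vibrations handled separately, one arrives at a 30.5 kcal/mol barrier in free energy (low modes after Grimme, 1 atm) above the separated molecules at ωB97M-V/def2-TZVP//B3LYP-D3(BJ)/def2-SVP in the gas phase. The standard state of a free energy for dissolved species fixes every species at unit molar concentration in place of unit pressure of an ideal gas. On that footing the same treatment comes to a 28.6 kcal/mol barrier in free energy (low modes after Grimme, 1 M) above the separated molecules at ωB97M-V/def2-TZVP//B3LYP-D3(BJ)/def2-SVP in the gas phase.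

The other choice is the starting point. The two partners form a complex as they meet, and counting from it the climb is a 23.6 kcal/mol barrier in electronic energy above the complex of the two partners at ωB97M-V/def2-TZVP//B3LYP-D3(BJ)/def2-SVP in the gas phase.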